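`C/[C:4](N)=[C:12](/C)C[CH:11]=O>>C[CH:4](N)[C:12]1(C)C[C:11]1=O` is the first reaction, and `C/[C:7](=[CH:8]\N)[C@@H:9](C)[CH:6]=O>>C[C@:7]1([CH:6]=O)[C@H:8](N)[C@H:9]1C` is the second reaction. Which barrier stands higher, that of the amino aldehyde closing to a cyclopropanone while its aldehyde hydrogen crosses to the amino-bearing carbon, or that of the amino aldehyde closing to a cyclopropane while its aldehyde group moves to the neighbouring carbon, and does the gap between the two stay the same from electronic energy to free energy?

The reactant of the first reaction is an open-chain aldehyde that also holds an enamine unit, an amino group on a carbon-carbon double bond. C4 bears the amino group and a methyl group and is double-bonded to C12. C12 bears a second methyl group and a methylene group, and that methylene group links it to the aldehyde carbon C11, which holds its oxygen by a double bond and carries H11. On the way to the product, C11-H11 breaks, and C4-H11 forms in the same step. C12-C11 forms, and a ring of three atoms closes: C12, C11 and the methylene carbon. C4-C12 drops to a single bond. The product is a cyclopropanone. C11 is now a ketone carbon in the ring, C12 is a ring carbon with its methyl group, and C4 stands outside the ring with the amino group, a methyl group and the former H11. The aldehyde group and the carbon-carbon double bond are gone, and a ketone group, a three-membered ring and a saturated amine stand in their place.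

The reactant of the second reaction is also an open-chain aldehyde with an enamine unit, but its atoms are joined in another way. C8 bears the amino group and a hydrogen and is double-bonded to C7. C7 bears a methyl group and is joined to C9, which bears a second methyl group, a hydrogen and the aldehyde carbon C6. On the way to the product, C9-C6 breaks, and C7-C6 forms in the same step, which carries the aldehyde group over whole. C9-C8 forms, and a ring of three atoms closes: C7, C8 and C9. C7-C8 drops to a single bond. The product is a cyclopropane with the amino group on C8, a methyl group on C9, and a methyl group and the aldehyde group on C7. The reactant's drawing fixes the geometry of the double bond and the configuration at C9, and the product's drawing fixes the configuration at C7, C8 and C9.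

The drawings share several features. Each reactant holds six carbon atoms, one nitrogen and one oxygen, and no atom on either side of either reaction carries a formal charge. In each reactant one saturated carbon stands between the aldehyde carbon and the carbon-carbon double bond, and each product holds a three-membered ring. In each reaction two bonds form, one bond breaks and one drops to a single bond, and four atoms carry all of these changes. The drawings part on what travels: a lone hydrogen in the first reaction, a whole aldehyde group in the second. The amino group ends outside the ring in the first reaction and on a ring carbon in the second, and the oxygen ends in a ring ketone in the first and in an aldehyde group outside the ring in the second. Set side by side, in the first reaction a hydrogen is among the atoms whose bonds form or break, in the second reaction none is; both start from one molecule and end as one; the two are paired because their electronic barriers lie within 5.0 kcal/mol, their heavy atoms within three, they share no molecule and are not of one class.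

Drawn out in full, the reactant of the first reaction has its hydrogens on the two methyl groups, the amino group, the methylene group and the aldehyde carbon. The reactant of the second reaction has its hydrogens on the two methyl groups, the amino group and the carbons C6, C8 and C9.

The level is ωB97M-V/def2-TZVP on geometries from B3LYP-D3(BJ)/def2-SVP in the gas phase throughout; each barrier is counted from the minimum at the reactant end of the path. A frequency calculation at B3LYP-D3(BJ)/def2-SVP gives the zero-point and thermal terms; the temperature is 298.15 K. For the first reaction, in kcal/mol: 68.1 in electronic energy, 65.5 with zero-point energy, 64.8 as an enthalpy, 67.0 as a free energy (harmonic, 1 atm), 66.5 as a free energy (low modes after Grimme, 1 M). The second reaction's barrier in kcal/mol: electronic energy 63.7; with zero-point energy 62.3; enthalpy 61.6; free energy (harmonic, 1 atm) 64.1; free energy (low modes after Grimme, 1 M) 63.4. Moving the standard state from 1 atm to 1 M leaves both free-energy barriers as they are: in each reaction one species goes in and one saddle point comes out. The low modes' treatment after Grimme moves the first reaction's barrier by about -0.6 and the second's by about -0.7 kcal/mol in the last step, apart from the standard state.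

The first reaction's barrier is the higher in both: by 4.4 kcal/mol in electronic energy and by 3.1 kcal/mol in free energy (low modes after Grimme, 1 M), a gap narrower by 1.3 kcal/mol. Zero-point energy changes the first reaction's barrier less the second's by -1.2, the step to enthalpy by 0.0, the step to free energy by -0.3 and the last step by +0.2 kcal/mol; a plus raises the first reaction's barrier against the second's. No other step moves the gap as far as zero-point energy does; among pairs of this kind (a hydrogen at the changing bonds in one reaction alone; both from one molecule to one) chosen as this one is, computed alike, in which one step leads at all, it is that step in 74 of every 100. Zero-point energy shifts the first reaction's barrier by -2.6 and the second reaction's by -1.4 kcal/mol; the lower of the two steps is the first reaction's.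

The bond C11-H11, which breaks, joins the aldehyde carbon to its hydrogen at the end of the chain in the molecule that closes to a cyclopropanone. As drawn, the first reaction starts with eleven bonds to hydrogen, the second with eleven. The first reaction has eleven modes above 2,500 cm-1 in the reactant and ten at the saddle point; the second has eleven and eleven; in both the first count equals the number of bonds to hydrogen atoms; the first reaction has one such mode fewer at its saddle point and one bond to hydrogen that breaks, C11-H11; the second reaction has none fewer and none that breaks. The first reaction's zero-point step has -4.0 from the modes above 2,500 cm-1 and +1.4 kcal/mol from all other modes together, the second's 0.0 and -1.4 kcal/mol: the part of the modes above 2,500 cm-1 is the lower in the first reaction. As in 79 of 100 pairs of this kind, the reaction with a hydrogen among the atoms whose bonds form or break has the lower zero-point step; this share is counted over all pairs of the kind, and asks only which zero-point step is the lower. Stretches of bonds to hydrogen make up the modes above 2,500 cm-1; the first reaction's saddle point has one such stretch fewer than the reactant, that of the bond to hydrogen that breaks, and that stretch's zero-point energy comes off the barrier; of the gap of 4.0 kcal/mol that the modes above 2,500 cm-1 put between the two zero-point steps, all other modes together close 2.8 kcal/mol again.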